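Which bonds have to be made and broken, and between which labelled atoms, in `C/[N+:3]([CH2-:8])=[CH:4]\C#N.FC(F)(F)[C:1]#[CH:9]>>C[N:3]1[CH2:8][C:1](C(F)(F)F)=[CH:9][C@H:4]1C#N`?

The step drawn here, read from left to right, is a 1,3-dipolar cycloaddition of an azomethine ylide to an alkyne.

Two new bonds have to be made, C4-C9 and C8-C1, and the drawing shows none that breaks outright. Each new bond joins an end of the ylide to an end of the alkyne.

What does the ylide offer at those ends? It is a chain of three atoms, C8, N3 and C4. N3 stands in the middle and bears a methyl group and the formal positive charge. C8 is a methylene end with the formal negative charge. C4 carries one hydrogen and a cyano group, and a double bond joins it to N3.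

What does the alkyne offer? It is a terminal alkyne: C9 bears one hydrogen, C1 bears a trifluoromethyl group, and a triple bond joins the two.

Which end meets which? As drawn, the methylene carbon C8 bonds to C1, the carbon with the trifluoromethyl group, and C4 bonds to C9, the carbon with the hydrogen.

What is new in the product? A neutral five-membered ring of N3, C8, C1, C9 and C4 has closed. C9-C1 is now the double bond of that ring, and N3 is an amine nitrogen with its methyl group. C4, with its hydrogen and cyano group, is a stereocentre, drawn as one configuration.

The geometries come from B3LYP-D3(BJ)/def2-SVP; the barriers, electronic energies in the gas phase, count from the complex of the two partners. Counted from the separated molecules this step's barrier at B3LYP/def2-SVP is 0.9 kcal/mol: the two first bind to a complex 2.9 kcal/mol below them, and it is from that complex that the climb to the saddle point starts; so the barriers here count from it. The depth of the complex is no sharp number here: in a double-zeta basis close partners borrow each other's basis functions, and that lowers both the complex and the transition state by a few kcal/mol against the separated molecules.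

This step's barrier reads 3.8 kcal/mol at B3LYP/def2-SVP and 2.3 kcal/mol at B3LYP-D3(BJ)/def2-SVP, a move by -1.5 kcal/mol. Of its class 137 steps are computed alike: for them that move has a median of -2.2 kcal/mol, and eight of ten lie between -2.9 kcal/mol and -1.2 kcal/mol: this step lies inside that span. Add the class's median to a barrier at B3LYP/def2-SVP: in eight of ten or more of these steps the sum lay within 1.0 kcal/mol of the barrier at B3LYP-D3(BJ)/def2-SVP; on a next step of the class allow for as much. This step's own sum, 1.6 kcal/mol, misses its barrier at B3LYP-D3(BJ)/def2-SVP by 0.7 kcal/mol: within the allowance; taken as it is, the barrier at B3LYP/def2-SVP misses that at B3LYP-D3(BJ)/def2-SVP by 1.5 kcal/mol; this step is itself among the 137 steps counted.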